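Begin with what is drawn. The amino member is `N[c:2]1[n:4]o[cH:1][cH:9]1`, a ring of five atoms, and its partner in the pair is `O[c:2]1[n:4]o[cH:1][cH:9]1`. The one change is the group on C2: an amino group in one case, a hydroxy group in the other. Everything else in the ring is the same.

Where does that group sit relative to the atoms that react? In `N[c:2]1[n:4]o[cH:1][cH:9]1>>N[C:2]1=[CH:9][C@@H:1]2O[N:4]12` the N4-C1 bond forms across the ring and gives the bicyclic `N[C:2]1=[CH:9][C@@H:1]2O[N:4]12`; the hydroxy member goes to `O[C:2]1=[CH:9][C@@H:1]2O[N:4]12` in the same way. C2 is bonded to N4, one end of the new bond, and to C9, which in turn is bonded to C1, the other end. The varied group therefore stands next to N4 and two bonds away from C1.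

What has to be known? How high is each barrier? Does either end of the new bond feel the group on C2 at the saddle point? Where does each step end?

An energy needs its convention: the level is ωB97M-V/def2-TZVP//B3LYP-D3(BJ)/def2-SVP in the gas phase and the energies are given in electronic energy, unless something else is named; a barrier is counted from the minimum at the reactant end of the path. With that settled, the calculation finds that from the amino member to the hydroxy member the barrier in electronic energy above the minimum at the reactant end of the path at ωB97M-V/def2-TZVP//B3LYP-D3(BJ)/def2-SVP in the gas phase goes up by 2.2 kcal/mol, from 90.9 kcal/mol to 93.1 kcal/mol.

Now the transition states, starting with where they lie along the path: the transition state is early in both members. A word on bookkeeping is due here: bond orders are Wiberg bond orders in the IAO basis and charges are IAO charges, at B3LYP-D3(BJ)/def2-SVP.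

N4 is the neighbour of C2. What do the new bond and its nitrogen end show? In the optimised structures the two members are about the same in the N4-C1 distance and the charge on N4, all at the transition state.

That leaves C1, the carbon end of the new bond. What charge does it carry in each member? By the computed charges, the charge on C1 at the transition state of the hydroxy member, 0.33 e, is more positive than that at the transition state of the amino member, 0.30 e.

Where does each step end? Between the end points, the reaction energy in electronic energy between the minima at the two ends of the path at ωB97M-V/def2-TZVP//B3LYP-D3(BJ)/def2-SVP in the gas phase for the amino member, 67.0 kcal/mol, is lower than that for the hydroxy member, 68.7 kcal/mol.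

One check remains, the barriers at the level of the geometries themselves. The amino member has a 93.7 kcal/mol barrier in electronic energy above the minimum at the reactant end of the path at B3LYP-D3(BJ)/def2-SVP in the gas phase for the amino member. The hydroxy member has a 96.8 kcal/mol barrier in electronic energy above the minimum at the reactant end of the path at B3LYP-D3(BJ)/def2-SVP in the gas phase for the hydroxy member.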